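Let us start with what all four paths share. On the board stand two molecules, the dipole `CC(=O)/[CH:5]=[N+:9](/C)[O-:3]` and the alkene `CO/[CH:8]=[CH:6]/C`. In the dipole, C5 carries the acetyl group and is double-bonded to N9, while N9 carries a methyl group and O3, with the positive charge on N9 and the negative charge on O3. In the alkene, C8 carries the methoxy group and C6 carries the methyl group. Every path joins C5 and O3 to the two alkene carbons, so a ring of five atoms closes: O3, N9, C5, C6 and C8. In every drawing C5-N9 drops to a single bond, and C6-C8 drops to a single bond.

Now the fork. We can write one way as `CC(=O)/[CH:5]=[N+:9](/C)[O-:3].CO/[CH:8]=[CH:6]/C>>CO[C@@H:8]1[O:3][N:9](C)[C@@H:5](C(C)=O)[C@H:6]1C`, and a rival way as `CC(=O)/[CH:5]=[N+:9](/C)[O-:3].CO/[CH:8]=[CH:6]/C>>CO[C@H:8]1[C@@H:5](C(C)=O)[N:9](C)[O:3][C@@H:6]1C`. If C6 goes to C5 and C8 goes to O3, the two bonds that form are C5-C6 and O3-C8. These are the paths with the methyl-bearing carbon at carbon. If C8 goes to C5 and C6 goes to O3, the two bonds that form are C5-C8 and O3-C6. These are the paths with the methyl-bearing carbon at oxygen.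

Each pattern of bonds comes in two shapes, endo and exo. Our reference group is the methyl on the alkene: in endo it points to the side of the dipole's middle atom, in exo away from it. We can see the shapes in the drawn products as well. The pair `CO[C@@H:8]1[O:3][N:9](C)[C@H:5](C(C)=O)[C@H:6]1C` and `CO[C@@H:8]1[O:3][N:9](C)[C@@H:5](C(C)=O)[C@H:6]1C` differs in the configuration at C5 alone, and the pair `CO[C@H:8]1[C@@H:5](C(C)=O)[N:9](C)[O:3][C@@H:6]1C` and `CO[C@@H:8]1[C@@H:6](C)[O:3][N:9](C)[C@H:5]1C(C)=O` differs at C5 alone too.

So we have four paths with the same partners. How long are the forming bonds at each transition state? How high is each barrier? What goes along with those barriers?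

We take the four transition states in turn. The optimised structures give us C5-C6 at 2.18 Å and O3-C8 at 2.12 Å at the transition state of the exo methyl-bearing carbon at carbon path. Next comes C5-C8 at 2.26 Å and O3-C6 at 2.00 Å at the transition state of the endo methyl-bearing carbon at oxygen path. Then there is C5-C8 at 2.18 Å and O3-C6 at 2.07 Å at the transition state of the exo methyl-bearing carbon at oxygen path. And we close this round with C5-C6 at 2.14 Å and O3-C8 at 2.15 Å at the transition state of the endo methyl-bearing carbon at carbon path.

We turn to the heights. The setting, unless another is named: electronic energy, ωB97M-V/def2-TZVP//B3LYP-D3(BJ)/def2-SVP, the gas phase, with a barrier measured from the separated molecules. All four barriers go on the board at once, as the calculation gives them: in rising order of the barrier in electronic energy above the separated molecules at ωB97M-V/def2-TZVP//B3LYP-D3(BJ)/def2-SVP in the gas phase: the endo methyl-bearing carbon at carbon path, 12.6 kcal/mol; the exo methyl-bearing carbon at carbon path, 13.8 kcal/mol; the exo methyl-bearing carbon at oxygen path, 15.2 kcal/mol; the endo methyl-bearing carbon at oxygen path, 19.2 kcal/mol. Now we can place the two shapes at carbon side by side. The endo methyl-bearing carbon at carbon path is favoured over the exo methyl-bearing carbon at carbon path, of the paths computed. Between these two, the barrier in electronic energy above the separated molecules at ωB97M-V/def2-TZVP//B3LYP-D3(BJ)/def2-SVP in the gas phase of the exo methyl-bearing carbon at carbon path lies 1.2 kcal/mol above that of the endo methyl-bearing carbon at carbon path. Against the same reference, the barrier in electronic energy above the separated molecules at ωB97M-V/def2-TZVP//B3LYP-D3(BJ)/def2-SVP in the gas phase of the exo methyl-bearing carbon at oxygen path lies 2.6 kcal/mol above that of the endo methyl-bearing carbon at carbon path. The remaining comparison is this: the barrier in electronic energy above the separated molecules at ωB97M-V/def2-TZVP//B3LYP-D3(BJ)/def2-SVP in the gas phase of the endo methyl-bearing carbon at oxygen path lies 6.6 kcal/mol above that of the endo methyl-bearing carbon at carbon path.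

What sets the four transition states apart? For that we need bond orders. The bond orders are of Wiberg's kind, in the IAO basis, at B3LYP-D3(BJ)/def2-SVP. How far have the forming bonds come at each saddle point? On average the two forming bonds stand at 38% of their change in bond order at the transition state of the exo methyl-bearing carbon at carbon path, and the transition state of the exo methyl-bearing carbon at carbon path is early. On average the two forming bonds stand at 41% of their change in bond order at the transition state of the endo methyl-bearing carbon at oxygen path, and the transition state of the endo methyl-bearing carbon at oxygen path is central. On average the two forming bonds stand at 39% of their change in bond order at the transition state of the exo methyl-bearing carbon at oxygen path, and the transition state of the exo methyl-bearing carbon at oxygen path is early. On average the two forming bonds stand at 37% of their change in bond order at the transition state of the endo methyl-bearing carbon at carbon path, and the transition state of the endo methyl-bearing carbon at carbon path is early.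

And how evenly do the two new bonds of each path grow? For the paths at carbon, the calculation has a synchronicity of 0.92 at the transition state of the exo methyl-bearing carbon at carbon path and a synchronicity of 0.87 at the transition state of the endo methyl-bearing carbon at carbon path. For the paths at oxygen, we read a synchronicity of 0.94 at the transition state of the endo methyl-bearing carbon at oxygen path and a synchronicity of 0.99 at the transition state of the exo methyl-bearing carbon at oxygen path. We can add one more detail on the second of these: at the transition state of the exo methyl-bearing carbon at oxygen path, O3-C6 and C5-C8 are about equally far along.

That leaves the products on the right of the board. Turning to them, the calculation finds that, in rising order of the reaction energy in electronic energy between the separate, relaxed molecules of the two sides at ωB97M-V/def2-TZVP//B3LYP-D3(BJ)/def2-SVP in the gas phase: the endo methyl-bearing carbon at carbon path, -38.6 kcal/mol; the exo methyl-bearing carbon at carbon path, -37.0 kcal/mol; the exo methyl-bearing carbon at oxygen path, -33.2 kcal/mol, and the endo methyl-bearing carbon at oxygen path, -32.2 kcal/mol, about the same. Does the reaction energy go along with the barrier here? Among the four paths, in every pair that differs in both, the lower barrier in electronic energy above the separated molecules at ωB97M-V/def2-TZVP//B3LYP-D3(BJ)/def2-SVP in the gas phase goes with the lower reaction energy between the separate, relaxed molecules of the two sides; in one further pair the barrier differs though the reaction energy does not.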